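`FC(F)(F)/[CH:6]=[CH:3]/[CH:5]=[CH2:4].O=C(C(F)(F)F)[CH:2]=[CH2:9]`

The bonds to be made are C4-C2 and C6-C9, in the step `FC(F)(F)/[CH:6]=[CH:3]/[CH:5]=[CH2:4].O=C(C(F)(F)F)[CH:2]=[CH2:9]>>O=C(C(F)(F)F)[C@@H:2]1[CH2:4][CH:5]=[CH:3][C@H:6](C(F)(F)F)[CH2:9]1`. C2-C9, C4-C5 and C3-C6 each drop to a single bond, and C5-C3 rises to a double bond. The atoms C2, C4, C5, C3, C6 and C9 end up in a six-membered ring, with the trifluoroacetyl group on C2 and the trifluoromethyl group on C6. The step drawn here, read from left to right, is a Diels-Alder reaction. The saddle point taken here is the endo one, with the trifluoroacetyl carbonyl group s-cis to the C2-C9 double bond.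

How high is the barrier at that saddle point? The level is ωB97M-V/def2-TZVP//B3LYP-D3(BJ)/def2-SVP in the gas phase, the energies are given in electronic energy and a barrier is counted from the separated molecules, unless something else is named. The calculation gives the step a 13.3 kcal/mol barrier at ωB97M-V/def2-TZVP//B3LYP-D3(BJ)/def2-SVP in the gas phase, in electronic energy, above the separated molecules.

What becomes of that number when the bare electronic energy gives way to other kinds of energy? Zero-point energy is the vibrational energy that a molecule keeps even in its lowest vibrational state. With that term included, the step has a 15.1 kcal/mol barrier at ωB97M-V/def2-TZVP//B3LYP-D3(BJ)/def2-SVP in the gas phase, in electronic energy with zero-point energy, above the separated molecules. The next term leads to a 14.2 kcal/mol barrier at ωB97M-V/def2-TZVP//B3LYP-D3(BJ)/def2-SVP in the gas phase, in enthalpy, above the separated molecules.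

And the free energy? Here the step stands at a 29.3 kcal/mol barrier at ωB97M-V/def2-TZVP//B3LYP-D3(BJ)/def2-SVP in the gas phase, in free energy (harmonic, 1 atm), above the separated molecules. At B3LYP-D3(BJ)/def2-SVP in the gas phase, free energy (harmonic, 1 atm) in place of electronic energy raises the barrier, counted from the separated molecules, by 16.0 kcal/mol. Another treatment of the low modes brings a 30.1 kcal/mol barrier at ωB97M-V/def2-TZVP//B3LYP-D3(BJ)/def2-SVP in the gas phase, in free energy (low modes after Grimme, 1 atm), above the separated molecules. A change of standard state brings a 27.4 kcal/mol barrier at ωB97M-V/def2-TZVP//B3LYP-D3(BJ)/def2-SVP in the gas phase, in free energy (harmonic, 1 M), above the separated molecules, and with the other treatment of the low modes, a 28.2 kcal/mol barrier at ωB97M-V/def2-TZVP//B3LYP-D3(BJ)/def2-SVP in the gas phase, in free energy (low modes after Grimme, 1 M), above the separated molecules.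

What do other levels make of the same geometries? Level after level on the same structures (the saddle point and the minima on both sides, from B3LYP-D3(BJ)/def2-SVP), the barrier in electronic energy above the separated molecules in the gas phase reads 5.4 kcal/mol at B3LYP-D3(BJ)/def2-SVP, 5.1 kcal/mol at B3LYP-D3(BJ)/6-31G(d), 10.1 kcal/mol at M06-2X/6-311+G(d,p), 3.8 kcal/mol at PBE0-D3(BJ)/def2-SVP and 13.3 kcal/mol at ωB97M-V/def2-TZVP.

How far does each one stand from the geometry's own level? First, with B3LYP-D3(BJ)/def2-SVP as the reference, B3LYP-D3(BJ)/6-31G(d)//B3LYP-D3(BJ)/def2-SVP moves the barrier, counted from the separated molecules, by no more than 0.3 kcal/mol, in electronic energy in the gas phase: the two values count as about the same. Next, with B3LYP-D3(BJ)/def2-SVP as the reference, M06-2X/6-311+G(d,p)//B3LYP-D3(BJ)/def2-SVP gives a barrier, counted from the separated molecules, that is 4.7 kcal/mol higher, in electronic energy in the gas phase. Last, with B3LYP-D3(BJ)/def2-SVP as the reference, PBE0-D3(BJ)/def2-SVP//B3LYP-D3(BJ)/def2-SVP gives a barrier, counted from the separated molecules, that is 1.6 kcal/mol lower, in electronic energy in the gas phase.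

Where does the step lead? The step has a reaction energy of -39.2 kcal/mol at B3LYP-D3(BJ)/def2-SVP in the gas phase, in electronic energy, between the minima at the two ends of the path. The path ends with a reaction energy of -41.2 kcal/mol at ωB97M-V/def2-TZVP//B3LYP-D3(BJ)/def2-SVP in the gas phase, in electronic energy, between the minima at the two ends of the path.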